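`C[SiH:6](C)[O:4]/[CH:8]=[CH:7]\[C:3](c1c(F)c(F)c(F)c(F)c1F)=[O:5]`

Start with what sits on the reacting atoms, class. Si6 carries two methyl groups and a hydrogen, and it is bound to O4. O4 sits on C8, C8 is double-bonded to C7, and C7 is joined to C3. C3 bears the carbonyl oxygen O5 and a pentafluorophenyl ring. Here is the step as drawn: `C[SiH:6](C)[O:4]/[CH:8]=[CH:7]\[C:3](c1c(F)c(F)c(F)c(F)c1F)=[O:5]>>C[SiH:6](C)[O:5]/[C:3](c1c(F)c(F)c(F)c(F)c1F)=[CH:7]\[CH:8]=[O:4]`.

As drawn, from left to right, this step is a 1,5-shift of a silyl group between the two oxygens of a silyl enol ether of a 1,3-dicarbonyl compound.

Which bonds must change? The O5-Si6 bond forms and the O4-Si6 bond breaks. In the chain, C3-C7 rises to a double bond and C8-O4 rises to a double bond. O5-C3 drops to a single bond and C7-C8 drops to a single bond.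

How high should the barrier be, from the structures alone? The forecaster expected silicon to tolerate five-coordination while bound to both oxygens. It reasoned that the strong silicon-oxygen bond would be only partly compensated at that point. The forecaster reasoned that the pentafluorophenyl ring would pull electron density from the ketone and would raise the barrier slightly.

And the balance of the step? The forecaster reasoned that the product would trade a conjugated ketone for a free aldehyde. It thought that the aldehyde would be less stabilized. It also expected the twisted ring to reduce conjugation across C3-C7. The product should therefore lie slightly above the reactant.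

Now to the calculation. For everything that comes next, the level is ωB97M-V/def2-TZVP//B3LYP-D3(BJ)/def2-SVP in the gas phase and the energies are given in electronic energy, unless something else is named; a barrier is counted from the reactant at its lowest located minimum. The saddle point stands at a barrier in electronic energy above the reactant at its lowest located minimum at ωB97M-V/def2-TZVP//B3LYP-D3(BJ)/def2-SVP in the gas phase that comes to 9.4 kcal/mol. The blind forecast of 23.0 kcal/mol for the barrier in electronic energy above the reactant at its lowest located minimum at ωB97M-V/def2-TZVP//B3LYP-D3(BJ)/def2-SVP in the gas phase was 13.6 kcal/mol too high.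

Is that the only way to quote this barrier? Take zero-point energy and you have a barrier in electronic energy with zero-point energy above the reactant at its lowest located minimum at ωB97M-V/def2-TZVP//B3LYP-D3(BJ)/def2-SVP in the gas phase that comes to 9.5 kcal/mol. Next comes enthalpy, with a barrier in enthalpy above the reactant at its lowest located minimum at ωB97M-V/def2-TZVP//B3LYP-D3(BJ)/def2-SVP in the gas phase that comes to 8.7 kcal/mol. Free energy brings a barrier in free energy (harmonic, 1 atm) above the reactant at its lowest located minimum at ωB97M-V/def2-TZVP//B3LYP-D3(BJ)/def2-SVP in the gas phase that comes to 11.6 kcal/mol. Treat the low modes after Grimme and you reach a barrier in free energy (low modes after Grimme, 1 atm) above the reactant at its lowest located minimum at ωB97M-V/def2-TZVP//B3LYP-D3(BJ)/def2-SVP in the gas phase that comes to 10.8 kcal/mol.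

What is left? A standard state is the fixed concentration of a dissolved species to which its free energy is referred. On the molar state, the harmonic treatment brings a barrier in free energy (harmonic, 1 M) above the reactant at its lowest located minimum at ωB97M-V/def2-TZVP//B3LYP-D3(BJ)/def2-SVP in the gas phase that comes to 11.6 kcal/mol. The Grimme treatment there brings a barrier in free energy (low modes after Grimme, 1 M) above the reactant at its lowest located minimum at ωB97M-V/def2-TZVP//B3LYP-D3(BJ)/def2-SVP in the gas phase that comes to 10.8 kcal/mol.

Where does the step lead? The path ends with a reaction energy in electronic energy between the minima at the two ends of the path at ωB97M-V/def2-TZVP//B3LYP-D3(BJ)/def2-SVP in the gas phase that comes to 0.2 kcal/mol. The geometry level shows a reaction energy in electronic energy between the minima at the two ends of the path at B3LYP-D3(BJ)/def2-SVP in the gas phase that comes to -0.6 kcal/mol. The separate molecules show a reaction energy in electronic energy between the separate, relaxed molecules of the two sides at ωB97M-V/def2-TZVP//B3LYP-D3(BJ)/def2-SVP in the gas phase that comes to 0.2 kcal/mol. The blind forecast of 2.0 kcal/mol for the reaction energy in electronic energy between the separate, relaxed molecules of the two sides at ωB97M-V/def2-TZVP//B3LYP-D3(BJ)/def2-SVP in the gas phase was 1.8 kcal/mol too high, which counts as a hit.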